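In `CO/[CH:3]=[CH:5]/[CH:2]=[CH2:4].COC(=O)C[CH:8]=[O:7]>>COC(=O)C[C@H:8]1[CH2:4][CH:2]=[CH:5][C@H:3](OC)[O:7]1` two bonds have to be made, C4-C8 and C3-O7. C4 is the methylene end of `[CH2:4]=[CH:2]/[CH:5]=[CH:3]/OC`, C3 is the carbon at the other end of that chain and carries the methoxy group, and C8 and O7 are the carbon and the oxygen of the aldehyde group of `COC(=O)C[CH:8]=[O:7]`. C8-O7 drops to a single bond. C4-C2 and C5-C3 each drop to a single bond, and C2-C5 rises to a double bond. The new ring of `COC(=O)C[C@H:8]1[CH2:4][CH:2]=[CH:5][C@H:3](OC)[O:7]1` holds O7, C8, C4, C2, C5 and C3, with the methoxy group on C3 and the chain bearing the ester group on C8. The step drawn here, read from left to right, is a hetero-Diels-Alder reaction of a diene with a heterodienophile. At the saddle point the reacting atoms form a ring of six atoms, and the transition state is exo.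

That saddle point and the minima on both sides were optimised at B3LYP-D3(BJ)/def2-SVP in gas phase, and each further level is a single point on those geometries. How high is the barrier at each level, how far do the numbers differ from one level to another, and what does the reaction energy come to? The level is B3LYP-D3(BJ)/def2-SVP in the gas phase, the energies are given in electronic energy and a barrier is counted from the separated molecules, unless something else is named.

The shifts come before the barriers. The first level to take up differs from the geometry's own in its basis set alone. From B3LYP-D3(BJ)/def2-SVP to B3LYP-D3(BJ)/def2-TZVP//B3LYP-D3(BJ)/def2-SVP the barrier, counted from the separated molecules, rises by 3.0 kcal/mol; both barriers are in electronic energy in the gas phase. The second level is another single point, with another basis set. From B3LYP-D3(BJ)/def2-SVP to B3LYP/6-31G(d)//B3LYP-D3(BJ)/def2-SVP the barrier, counted from the separated molecules, rises by 6.5 kcal/mol (this shift includes the effect of dropping the dispersion correction); both barriers are in electronic energy in the gas phase. The third level keeps that basis set and changes the functional. From B3LYP-D3(BJ)/def2-SVP to M06-2X/6-31G(d)//B3LYP-D3(BJ)/def2-SVP the barrier, counted from the separated molecules, rises by 2.3 kcal/mol; both barriers are in electronic energy in the gas phase. The fourth level returns to the basis set of the first, with yet another functional. From B3LYP-D3(BJ)/def2-SVP to ωB97M-V/def2-TZVP//B3LYP-D3(BJ)/def2-SVP the barrier, counted from the separated molecules, rises by 4.3 kcal/mol; both barriers are in electronic energy in the gas phase.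

Now the barriers themselves, in the same order. The calculation places the saddle point of the geometry's own level at a barrier of 15.7 kcal/mol at B3LYP-D3(BJ)/def2-SVP in the gas phase, in electronic energy, above the separated molecules. The first single point yields a barrier of 18.7 kcal/mol at B3LYP-D3(BJ)/def2-TZVP//B3LYP-D3(BJ)/def2-SVP in the gas phase, in electronic energy, above the separated molecules. For the second, the figure is a barrier of 22.2 kcal/mol at B3LYP/6-31G(d)//B3LYP-D3(BJ)/def2-SVP in the gas phase, in electronic energy, above the separated molecules. The third single point has a barrier of 18.0 kcal/mol at M06-2X/6-31G(d)//B3LYP-D3(BJ)/def2-SVP in the gas phase, in electronic energy, above the separated molecules. The fourth comes out with a barrier of 20.0 kcal/mol at ωB97M-V/def2-TZVP//B3LYP-D3(BJ)/def2-SVP in the gas phase, in electronic energy, above the separated molecules.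

What remains is the energy of the whole step, product against reactants. The geometry's own level returns a reaction energy of -32.0 kcal/mol at B3LYP-D3(BJ)/def2-SVP in the gas phase, in electronic energy, between the separate, relaxed molecules of the two sides. The first single point yields a reaction energy of -24.5 kcal/mol at B3LYP-D3(BJ)/def2-TZVP//B3LYP-D3(BJ)/def2-SVP in the gas phase, in electronic energy, between the separate, relaxed molecules of the two sides. For the second, the figure is a reaction energy of -25.0 kcal/mol at B3LYP/6-31G(d)//B3LYP-D3(BJ)/def2-SVP in the gas phase, in electronic energy, between the separate, relaxed molecules of the two sides. The third single point has a reaction energy of -39.3 kcal/mol at M06-2X/6-31G(d)//B3LYP-D3(BJ)/def2-SVP in the gas phase, in electronic energy, between the separate, relaxed molecules of the two sides. The fourth comes out with a reaction energy of -33.8 kcal/mol at ωB97M-V/def2-TZVP//B3LYP-D3(BJ)/def2-SVP in the gas phase, in electronic energy, between the separate, relaxed molecules of the two sides.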